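In `F[C:6]F.C[C:1](Cl)=[CH2:8]>>C[C@@:1]1(Cl)[C:6](F)(F)[CH2:8]1`, the bonds to be made are C6-C8 and C6-C1, and C8-C1 drops to a single bond. No connection between two atoms is gone on the product side. The step drawn here, read from left to right, is an addition of a singlet carbene to an alkene (cyclopropanation). The carbene, `F[C:6]F`, consists of C6 and two fluorine atoms: C6 has two bonds, both to fluorine, and carries no hydrogen. The alkene, `[CH2:8]=[C:1](C)Cl`, has two unlike ends: C1 carries a methyl group and a chlorine atom, while C8 is a methylene end with two hydrogens. The product, `C[C@:1]1(Cl)[CH2:8][C:6]1(F)F`, is a cyclopropane with one configuration drawn at C1, its one stereocentre; C6 and C8, each with two like substituents outside the ring, are no stereocentres. All energies are electronic energies in the gas phase; reaction energies are differences between the separate, relaxed molecules of the two sides; the two levels differ in how the energy is computed, not in the structures: the geometries are those of B3LYP-D3(BJ)/def2-SVP. This step's reaction energy reads -47.9 kcal/mol at B3LYP/def2-SVP and -51.1 kcal/mol at B3LYP-D3(BJ)/def2-SVP, a shift of -3.2 kcal/mol. Among the 134 steps counted for this class, shifts run from -7.1 kcal/mol to -3.4 kcal/mol in eight cases of ten, with a median of -4.2 kcal/mol; this step is among those counted and lies over that span. Given a further step of the class, take 4.2 kcal/mol off its reaction energy at B3LYP/def2-SVP to estimate the one at B3LYP-D3(BJ)/def2-SVP, usually to within 2.9 kcal/mol, that span's farthest reach from its median; the margin tells how well the one level can stand in for the other in this class, not how accurate either is. Applied to this step, the rule turns -47.9 kcal/mol into -52.1 kcal/mol (less 4.2 kcal/mol); the calculation at B3LYP-D3(BJ)/def2-SVP has -51.1 kcal/mol, 1.0 kcal/mol away, inside the margin; a step beyond the span's end nearer the median can still lie inside the margin, which is the span's longer side.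

How often such an estimate holds was counted on some computed cases of the class; for further cases it may hold less often.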